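`Fc1cc(F)cc([C+]([CH:2]=[CH2:6])[CH:8]=[CH2:7])c1>>Fc1cc(F)cc(C2=[CH:8][CH2:7][CH2:6][CH+:2]2)c1`

`Fc1ccc([C+]([CH:2]=[CH2:6])[CH:8]=[CH2:7])cc1>>Fc1ccc(C2=[CH:8][CH2:7][CH2:6][CH+:2]2)cc1`

As drawn, from left to right, either reaction is a 4 pi electrocyclic ring closure of a pentadienyl cation.

The single change is the fluorine pattern on the aryl ring: the 3,5-difluorophenyl member has two fluorines, both meta to the ring carbon attached to the cation chain, and the 4-fluorophenyl member has one fluorine, para to that same ring carbon. Everything else in the drawings is identical, so one account covers both. Each reactant has an unlabelled central carbon with the formal positive charge. It carries the aryl group and two vinyl arms, one made of C2 and C6, the other of C8 and C7. Ring closure joins the two methylene ends: C6-C7 forms, and no drawn bond breaks. C6-C2 drops to a single bond, and C8-C7 drops to a single bond. The central carbon is bonded to C2 and C8, and it is neither end of the new bond. Note to self: the aryl group sits next to C2 and C8, and the fluorines sit further off, out on the aryl ring. Each product is a five-membered carbon ring bearing the aryl group. In it, the formal positive charge is on C2, and the ring double bond runs from the aryl-bearing carbon to C8.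

One set of geometries, from the gas phase, serves both media; two barriers that lie 1.0 kcal/mol or less apart count as too close to call; the kind of energy and the level stay the same throughout: electronic energy, at B3LYP-D3(BJ)/def2-SVP; a barrier means, for both members, the height above the reactant at its lowest located minimum.

In the gas phase the calculation gives 12.1 kcal/mol for the 3,5-difluorophenyl member and 14.9 kcal/mol for the 4-fluorophenyl member; the 3,5-difluorophenyl member's is the lower by 2.8 kcal/mol.

In a conductor-like polarizable continuum model of acetonitrile the barrier is 7.6 kcal/mol for the 3,5-difluorophenyl member and 10.3 kcal/mol for the 4-fluorophenyl member; the 3,5-difluorophenyl member's is the lower by 2.7 kcal/mol.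

Set against the gas phase, the conductor-like model of acetonitrile moves the 3,5-difluorophenyl member's barrier by -4.5 kcal/mol and the 4-fluorophenyl member's by -4.6 kcal/mol: the gap (the 4-fluorophenyl member's barrier less the 3,5-difluorophenyl member's) goes from +2.8 kcal/mol to +2.7 kcal/mol and so moves by 0.1 kcal/mol.

Over 72 counted pairs, made of 38 reactions of this class, the sizes of the moves have these medians: 3.6 kcal/mol for a barrier, 1.1 kcal/mol for a gap; for eight of ten gaps the move is 2.2 kcal/mol or less; 61 of the pairs have a gap that is called in the gas phase: in the conductor-like model of acetonitrile the order is kept in 56 of these, turned round in none and too close to call in 5; this pair is among those counted.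

Should a further pair of this class come up, what the gap is in the gas phase serves as the estimate in the conductor-like model of acetonitrile, and eight of ten stay within 2.2 kcal/mol of that; the barriers themselves move at least twice as far: 3.6 kcal/mol in the median against 1.1 kcal/mol; none of these numbers says how accurate the continuum model is.

The gap of this pair moves by 0.1 kcal/mol, which lies within the 2.2 kcal/mol that covers eight cases of ten; and the order stands: the lower barrier is the 3,5-difluorophenyl member's in the gas phase and in the conductor-like model of acetonitrile.

How often such an estimate holds was counted on some computed cases of the class; for further cases it may hold less often.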